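Question: for a chain of two computed steps that begins at a cyclic carbonyl compound with two ring nitrogens, which bonds change in each step, what does each saddle point look like, and how high do the barriers and the points of the chain lie?

Answer. The first structure is `CC(C)N1NC1=O`, with labels `C[CH:8](C)[N:1]1N[C:9]1=[O:2]`. As drawn it holds a ring of three atoms, made of two nitrogens and a carbonyl carbon. The ring members are N1, an unlabelled nitrogen that bears a hydrogen, and C9, which is doubly bonded to O2, an atom outside the ring. N1 carries an isopropyl group: its central carbon is C8, bonded to two methyl groups, to N1 and to H8. What does the opening step change here? In step 1 C9-H8 forms and C8-H8 and C9-N1 break. Read by the labels, H8 sits on C8 in the reactant and on C9 in the product, and the ring edge C9-N1 breaks. That gives `CC(C)=NNC=O`, with labels `C[C:8](C)=[N:1]N[CH:9]=[O:2]`. The three-atom ring has opened. The backbone of the product reads C8, N1, the unlabelled nitrogen, C9. C8-N1 rises to a double bond, and C9 has become a formyl carbon, bonded to the former H8, to O2 by the double bond, and to the nitrogen that bears a hydrogen. The unlabelled nitrogen is bonded to N1, to C9 and to its hydrogen on both sides of this step, and C8 has its two methyl groups on both sides as well.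

At the saddle point the reacting atoms C8, H8, C9 and N1 form a ring of four atoms. How long are the three bonds that form or break there? The optimised structure has 1.50 Å for C8-H8 and 1.58 Å for C9-N1 and 1.31 Å for C9-H8 at the saddle point of step 1. The charges are IAO charges and the bond orders are of Wiberg's kind, in the IAO basis, at B3LYP-D3(BJ)/def2-SVP on the data set's geometries. By that measure the saddle point shows C8-H8 with a bond order of 0.33 at the saddle point of step 1, C9-H8 with a bond order of 0.49 and C9-N1 with a bond order of 0.65. The fourth bond of that ring comes out as C8-N1 with a bond order of 1.12.

How high is this saddle point? The energies are electronic energies, without zero-point or thermal corrections; the level is B3LYP-D3/TZVP, the medium the gas phase; a barrier counts from the molecule before its step, optimised on its own. From the RGD1 data set come the energies, at B3LYP-D3/TZVP; from us the bond orders and charges, at B3LYP-D3(BJ)/def2-SVP on its geometries; the set tied each saddle point to its reaction by a trained classifier and reports no path followed from any of them at a DFT level. The data set lists step 1 in the opposite direction: there the side told here as the reactant is listed as the product, and the barrier told here is counted from the data set's own energies of the saddle point and of that side. The calculation finds a barrier of 60.8 kcal/mol for step 1. The step comes with a reaction energy of -29.4 kcal/mol for step 1. The way back has a reverse barrier of 90.2 kcal/mol for step 1.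

Which of several like atoms carries a label into the next step is our convention, no finding; otherwise an atom keeps its label throughout.

The reactant of the second step is `C[C:8](C)=[N:1]N[CH:9]=[O:2]`. In it C8 and N1 share a double bond, C9 and O2 share another, and the unlabelled nitrogen stands between N1 and C9. Which atoms of this open molecule are joined next? In step 2 C9-N1 and C8-O2 form. The product is `CC1(C)OC2NN21`, with labels `C[C:8]1(C)[O:2][CH:9]2N[N:1]21`. Two rings are drawn in it, one of four atoms and one of three, and they share one bond. The ring with the oxygen holds C8, O2, C9 and N1; the ring with two nitrogens holds C9, N1 and the unlabelled nitrogen. The shared bond is C9-N1, a new bond of this step. C8-O2 is the new bond that closes the ring with the oxygen. C9-O2 drops to a single bond, and C8-N1 drops to a single bond. In the product C8 is bonded to its two methyl groups, to N1 and to O2, and C9 is bonded to the former H8, to O2 and to both nitrogens.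

At the saddle point of this step the reacting atoms C9, N1, C8 and O2 form a ring of four atoms. How close have the two pairs come? The computed geometry has 1.55 Å for C9-N1 and 2.10 Å for C8-O2 at the saddle point of step 2. In bond orders it shows C9-N1 with a bond order of 0.72 and C8-O2 with a bond order of 0.34. The two remaining bonds of the ring appear as C9-O2 with a bond order of 1.29 and C8-N1 with a bond order of 1.22. For the climb, the computed value is a barrier of 75.6 kcal/mol for step 2. With it comes a reaction energy of 52.9 kcal/mol for step 2. The reverse reaction has a reverse barrier of 22.7 kcal/mol for step 2.

From the first structure to the last, by the labels: C9-H8 and C8-O2 are there at the end and were not at the start; C8-H8 was there at the start and is not at the end; C9-N1 breaks and forms again on the way.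

Now the chain as a whole. No number here says that a molecule would take this road. Each step stands in the data set as an entry of its own, and we have laid them end to end: one entry's product is the next entry's reactant, and its energies in the two entries agree within 0.05 kcal/mol. The profile has the product of step 1 lying 29.4 kcal/mol below the starting molecule. On the barriers: step 2 has the largest barrier, 75.6 kcal/mol, which is also the largest rise to any later saddle point: judged by electronic energy, it is the slowest step of this chain. The highest point of this chain, the saddle point of step 1, does not belong to its slowest step: the largest barrier is step 2's. For the second step's saddle point: step 2's barrier, 75.6 kcal/mol, is counted from the product of step 1, which lies 29.4 kcal/mol below the starting molecule: so the saddle point of step 2 lies 46.2 kcal/mol above the starting molecule. As to the last structure: this chain ends 23.5 kcal/mol above the starting molecule. As to the top of the profile: no point of this chain lies higher than the saddle point of step 1, 60.8 kcal/mol above the starting molecule.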